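How high is the barrier of this step, and how far does that number differ from one level of theory to another?

Let us begin with the structures: `CCC[S@@:4]([CH2:2][CH:6]=[CH2:1])=[O:7]>>CCC[S:4][O:7][CH2:1][CH:6]=[CH2:2]`. On the left, S4 carries a propyl chain, a double bond to O7 and an allyl group attached through its methylene carbon C2. C2 is joined to C6, and C6 is double-bonded to the terminal methylene carbon C1. On the right, the propyl chain is still on S4, S4 is singly bonded to O7, and O7 carries the allyl group through C1. Reading across, C1-O7 forms and C2-S4 breaks. C6-C2 rises to a double bond. C1-C6 drops to a single bond, and S4-O7 drops to a single bond.

The step drawn here, read from left to right, is a [2,3]-sigmatropic rearrangement of an allylic sulfoxide or selenoxide (the Mislow-Evans type).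

At the saddle point, the reacting atoms S4, C2, C6, C1 and O7 form a ring of five atoms. That saddle point and the minima on both sides were optimised at B3LYP-D3(BJ)/def2-SVP, and each other level here is a single point on those geometries. Two questions are open. How high is the barrier at each level? And how far does each one stand from the level of the geometry?

The setting, unless another is named: electronic energy, B3LYP-D3(BJ)/def2-SVP, the gas phase, with a barrier measured from the reactant at its lowest located minimum. The climb from the left-hand structure comes to a 13.5 kcal/mol barrier at B3LYP-D3(BJ)/def2-SVP in the gas phase, in electronic energy, above the reactant at its lowest located minimum. Read from left to right, the step carries a -9.2 kcal/mol reaction energy at B3LYP-D3(BJ)/def2-SVP in the gas phase, in electronic energy, between the reactant and the product, each at its lowest located minimum.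

Now for the single points, beginning with B3LYP/6-31G(d). This calculation gives a 16.0 kcal/mol barrier at B3LYP/6-31G(d)//B3LYP-D3(BJ)/def2-SVP in the gas phase, in electronic energy, above the reactant at its lowest located minimum. For the whole step it yields a -8.1 kcal/mol reaction energy at B3LYP/6-31G(d)//B3LYP-D3(BJ)/def2-SVP in the gas phase, in electronic energy, between the reactant and the product, each at its lowest located minimum. With B3LYP-D3(BJ)/def2-SVP as the reference, B3LYP/6-31G(d)//B3LYP-D3(BJ)/def2-SVP gives a barrier, counted from the reactant at its lowest located minimum, that is 2.5 kcal/mol higher, in electronic energy in the gas phase.

The next single point keeps that basis set, at M06-2X/6-31G(d). Here the climb comes to a 20.5 kcal/mol barrier at M06-2X/6-31G(d)//B3LYP-D3(BJ)/def2-SVP in the gas phase, in electronic energy, above the reactant at its lowest located minimum. The step itself carries a -10.4 kcal/mol reaction energy at M06-2X/6-31G(d)//B3LYP-D3(BJ)/def2-SVP in the gas phase, in electronic energy, between the reactant and the product, each at its lowest located minimum. With B3LYP-D3(BJ)/def2-SVP as the reference, M06-2X/6-31G(d)//B3LYP-D3(BJ)/def2-SVP gives a barrier, counted from the reactant at its lowest located minimum, that is 7.0 kcal/mol higher, in electronic energy in the gas phase.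

The remaining level returns to the basis set of the geometry: PBE0-D3(BJ)/def2-SVP. Its climb comes to a 16.9 kcal/mol barrier at PBE0-D3(BJ)/def2-SVP//B3LYP-D3(BJ)/def2-SVP in the gas phase, in electronic energy, above the reactant at its lowest located minimum. Across the step, this single point yields a -7.5 kcal/mol reaction energy at PBE0-D3(BJ)/def2-SVP//B3LYP-D3(BJ)/def2-SVP in the gas phase, in electronic energy, between the reactant and the product, each at its lowest located minimum. With B3LYP-D3(BJ)/def2-SVP as the reference, PBE0-D3(BJ)/def2-SVP//B3LYP-D3(BJ)/def2-SVP gives a barrier, counted from the reactant at its lowest located minimum, that is 3.4 kcal/mol higher, in electronic energy in the gas phase. Outside that comparison, ωB97M-V/def2-TZVP, which benchmarks usually find more accurate, gives this step a barrier of 26.3 kcal/mol and a reaction energy of +1.4 kcal/mol on the same geometries. In solution an allylic sulfoxide is as a rule more stable than its sulfenate, so that rearrangement usually runs slightly uphill.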